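Groups on the reacting atoms, read from `CC[N-:1]/[N+:5](C)=[N:3]/C.FC[C:2]#[CH:7]>>CC[N:1]1[N:5](C)[N:3](C)[CH:7]=[C:2]1CF`: N1 carries an ethyl group, N3 a methyl group, and N5, the nitrogen between them, a methyl group of its own. The step drawn here, read from left to right, is a 1,3-dipolar cycloaddition of an azimine to an alkyne. On the left stands the azimine `CC[N-:1]/[N+:5](C)=[N:3]/C`, an open chain of three nitrogens running N1, N5, N3. N1 bears the formal negative charge, N5 bears the formal positive charge, and N3 is joined to N5 by a double bond. Its partner is the alkyne `FC[C:2]#[CH:7]`, a three-carbon molecule: C7 is the terminal alkyne carbon with one hydrogen on it, and C2 is the inner alkyne carbon, carrying the fluoromethyl group. On the right stands `CC[N:1]1[N:5](C)[N:3](C)[CH:7]=[C:2]1CF`, a five-membered ring of N1, N5, N3, C7 and C2, drawn with no formal charges. Two bonds form: N1-C2 joins the ethyl-bearing nitrogen to the fluoromethyl-bearing carbon, and N3-C7 joins the methyl-bearing end nitrogen to the hydrogen-bearing carbon. N3-N5 drops to a single bond. C7-C2, a triple bond in the alkyne, is a double bond in the ring. All energies are electronic energies in the gas phase; reaction energies are differences between the separate, relaxed molecules of the two sides; one set of geometries, optimised at B3LYP-D3(BJ)/def2-SVP, serves both levels. This step's reaction energy reads -58.7 kcal/mol at B3LYP-D3(BJ)/def2-SVP and -49.7 kcal/mol at B3LYP-D3(BJ)/def2-TZVP: a shift of +9.0 kcal/mol. Among the 413 steps counted for this class, the same change of level shifts the reaction energy by +9.5 kcal/mol in the median, by +7.8 kcal/mol to +11.4 kcal/mol in eight of ten; among those counted, this step lies inside that span. On a further step of the class, the estimate of the reaction energy at B3LYP-D3(BJ)/def2-TZVP is the value at B3LYP-D3(BJ)/def2-SVP plus 9.5 kcal/mol; 1.9 kcal/mol is the margin (how far that span reaches from its median); it is the shift's spread that the margin measures: how near either level comes to the true value is another matter. For this step the rule yields -58.7 kcal/mol plus 9.5 kcal/mol, that is -49.2 kcal/mol; the value computed at B3LYP-D3(BJ)/def2-TZVP is -49.7 kcal/mol; the two values lie 0.5 kcal/mol apart, inside the margin.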